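Here is the step on the board, colleagues: `n1[nH]nnc1-c1cc(C)cc([c:6]1[O-:2])NC(c1n[nH]nn1)=O.C([CH2:9][Br:4])=C>>[CH2:9]([O:2][c:6]1c(-c2nn[nH]n2)cc(cc1NC(=O)c1n[nH]nn1)C)C=C.[Br-:4]`. We look at the substrate: O2 bears the formal negative charge and is bonded to the ring carbon C6. On one side of C6 the ring carries an amide nitrogen, and on the other side a tetrazole ring. The amide carbonyl carries a second tetrazole ring. The methyl group stands para to C6. In the allyl bromide, C9 is a methylene carbon bonded to Br4 and to a vinyl group. Comparing the two sides, O2-C9 forms and C9-Br4 breaks. In the product O2 is bonded to both C6 and C9, and Br4 stands alone as bromide.

The drawing shows a substitution of halide by an aryloxide.

So how large is the barrier, and which number do we mean by that word? Which kind of energy do we take, and where do we put the zero?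

For what comes next, the zero is the isolated molecules, in gas-phase electronic energy, except where stated. A neural network potential named OrbMol v2 yielded both energies and geometries.

We begin with the bare electronic energy, where the computation returns a 2.7 kcal/mol barrier, in electronic energy, above the isolated molecules. The path began from one starting conformer.

Now we bring in the vibrations. The treatment of low modes after Grimme gives each vibration an entropy between that of a harmonic oscillator and that of a free rotor, closer to the rotor the softer the vibration, and it keeps zero-point energy and enthalpy harmonic. The free energy treated in this manner comes out as a 16.6 kcal/mol barrier, in free energy (298 K, 1 atm, low modes after Grimme), above the separated molecules. The barrier from the separated molecules grows by 13.9 kcal/mol when free energy takes the place of electronic energy.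

Now the zero itself: do we count from the two molecules apart, or from the pair they form? Back in electronic energy, the second count gives a 14.8 kcal/mol barrier, in electronic energy, above the complex of the two partners. The electronic barrier is 12.1 kcal/mol higher from the complex of both partners than from the separate molecules. In free energy, our saddle point stands at a 15.4 kcal/mol barrier, in free energy, above the complex of both partners. The potential imitates ωB97M-V with def2-TZVPD.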